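Read off the structures as drawn, the diene `[CH2:9]=[CH:5]/[CH:3]=[CH:1]/Cl` carries a chlorine on its terminus C1, while its other terminus C9 is an unsubstituted methylene end. The partner `O=C/[CH:4]=[CH:6]/Cl` has an aldehyde group on C4 and a chlorine on C6. Two bonds form, C9-C6 and C1-C4, and they close the six-membered carbon ring of `O=C[C@@H:4]1[C@H:1](Cl)[CH:3]=[CH:5][CH2:9][C@H:6]1Cl`. In the same step C9-C5, C3-C1 and C6-C4 each drop to a single bond, and C5-C3 rises to a double bond. The path considered is the endo one.

The forecaster reasoned that the aldehyde group would make the alkene partner a readier acceptor. It reasoned also that the chlorine on C6 would push electron density back into the reacting double bond and add bulk. The forecaster thought that the chlorine on C1 would get in the way of the new bond beside the aldehyde group, so that the barrier should lie somewhat above that of a simple acrolein cycloaddition. For the reaction energy the forecaster argued that trading pi bonds for sigma bonds should release much energy, but that the lost conjugation and three neighbouring substituents on the ring should take some of it back.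

A convention is needed at this point: barriers are counted from the separated molecules; unless something else is named they are given in electronic energy, in the gas phase, at ωB97M-V/def2-TZVP//B3LYP-D3(BJ)/def2-SVP. For this saddle point the calculation finds a barrier in electronic energy above the separated molecules at ωB97M-V/def2-TZVP//B3LYP-D3(BJ)/def2-SVP in the gas phase that comes to 17.2 kcal/mol. The blind forecast of 23.0 kcal/mol for the barrier in electronic energy above the separated molecules at ωB97M-V/def2-TZVP//B3LYP-D3(BJ)/def2-SVP in the gas phase came out 5.8 kcal/mol too high. As to the energy of the product side, the blind forecast of -30.0 kcal/mol for the reaction energy in electronic energy between the separate, relaxed molecules of the two sides at ωB97M-V/def2-TZVP//B3LYP-D3(BJ)/def2-SVP in the gas phase came out 16.4 kcal/mol too high.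

The same saddle point can be quoted in other kinds of energy. With the vibrational ground state included, one obtains a barrier in electronic energy with zero-point energy above the separated molecules at ωB97M-V/def2-TZVP//B3LYP-D3(BJ)/def2-SVP in the gas phase that comes to 19.2 kcal/mol. The enthalpy of activation is the difference in enthalpy between the saddle point and the starting molecules, thermal terms included. Here it appears as a barrier in enthalpy above the separated molecules at ωB97M-V/def2-TZVP//B3LYP-D3(BJ)/def2-SVP in the gas phase that comes to 18.2 kcal/mol. The next kind yields a barrier in free energy (harmonic, 1 atm) above the separated molecules at ωB97M-V/def2-TZVP//B3LYP-D3(BJ)/def2-SVP in the gas phase that comes to 32.6 kcal/mol. Treating the low modes differently leads to a barrier in free energy (low modes after Grimme, 1 atm) above the separated molecules at ωB97M-V/def2-TZVP//B3LYP-D3(BJ)/def2-SVP in the gas phase that comes to 33.1 kcal/mol. With the other standard state, the result is a barrier in free energy (low modes after Grimme, 1 M) above the separated molecules at ωB97M-V/def2-TZVP//B3LYP-D3(BJ)/def2-SVP in the gas phase that comes to 31.2 kcal/mol.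

There remains the level of theory: on the geometries optimised at B3LYP-D3(BJ)/def2-SVP, the saddle point's and those of the minima on both sides, the barrier in electronic energy above the separated molecules in the gas phase comes to 9.8 kcal/mol at B3LYP-D3(BJ)/def2-SVP, 10.3 kcal/mol at B3LYP-D3(BJ)/6-31G(d), 12.7 kcal/mol at M06-2X/6-31G(d) and 17.2 kcal/mol at ωB97M-V/def2-TZVP. Against the level of the geometry, going from B3LYP-D3(BJ)/def2-SVP to B3LYP-D3(BJ)/6-31G(d)//B3LYP-D3(BJ)/def2-SVP, in electronic energy in the gas phase, moves the barrier, counted from the separated molecules, by 0.4 kcal/mol, which counts as about the same. For the other functional, going from B3LYP-D3(BJ)/def2-SVP to M06-2X/6-31G(d)//B3LYP-D3(BJ)/def2-SVP, in electronic energy in the gas phase, raises the barrier, counted from the separated molecules, by 2.8 kcal/mol.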